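`C/[CH:6]=[CH:8]/[CH:1]=[CH:7]/Cl.Fc1cc(F)cc([CH:5]=[O:9])c1`

A methyl group sits on C6, a chlorine on C7, and a difluorophenyl ring on the aldehyde carbon C5, whose oxygen is O9: `C/[CH:6]=[CH:8]/[CH:1]=[CH:7]/Cl.Fc1cc(F)cc([CH:5]=[O:9])c1>>C[C@@H:6]1[CH:8]=[CH:1][C@H:7](Cl)[C@@H:5](c2cc(F)cc(F)c2)[O:9]1`. The step drawn here, read from left to right, is a hetero-Diels-Alder reaction of a diene with a heterodienophile. What must change? Two bonds form, C7-C5 and C6-O9. C1-C8 rises to a double bond, while C8-C6, C7-C1 and C5-O9 each drop to a single bond. The reacting atoms make a ring of six atoms at the transition state, on an exo path.

What should such a pair cost? From the structures one would expect a poor partner in the aldehyde, because its strong carbon-oxygen pi bond and its oxygen lone pairs should give a poor frontier orbital match. The forecaster reasoned that the two fluorines should help somewhat and that the methyl on C6 should help as well. The chlorine on C7 was thought to pull density from the very carbon that must attack C5. That pull should partly cancel the help. And the energy released? The forecaster reasoned that trading two pi bonds for two sigma bonds should release energy. It argued that the strong carbon-oxygen pi bond and the conjugation lost on both partners should shrink that release.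

What has to be settled before any height means anything? Unless something else is named, barriers are counted from the separated molecules and given in electronic energy, in the gas phase, at ωB97M-V/def2-TZVP//B3LYP-D3(BJ)/def2-SVP. For the saddle point the calculation arrives at a 22.9 kcal/mol barrier at ωB97M-V/def2-TZVP//B3LYP-D3(BJ)/def2-SVP in the gas phase, in electronic energy, above the separated molecules. The blind forecast of 27.0 kcal/mol for the barrier in electronic energy above the separated molecules at ωB97M-V/def2-TZVP//B3LYP-D3(BJ)/def2-SVP in the gas phase turned out 4.1 kcal/mol too high.

Is bare electronic energy the whole matter? Zero-point motion brings a 24.6 kcal/mol barrier at ωB97M-V/def2-TZVP//B3LYP-D3(BJ)/def2-SVP in the gas phase, in electronic energy with zero-point energy, above the separated molecules. Enthalpy brings a 23.7 kcal/mol barrier at ωB97M-V/def2-TZVP//B3LYP-D3(BJ)/def2-SVP in the gas phase, in enthalpy, above the separated molecules. Free energy in its harmonic form yields a 38.2 kcal/mol barrier at ωB97M-V/def2-TZVP//B3LYP-D3(BJ)/def2-SVP in the gas phase, in free energy (harmonic, 1 atm), above the separated molecules. A changed treatment of the low modes leaves a 39.2 kcal/mol barrier at ωB97M-V/def2-TZVP//B3LYP-D3(BJ)/def2-SVP in the gas phase, in free energy (low modes after Grimme, 1 atm), above the separated molecules. A standard state is the reference pressure or concentration at which each species is counted, and for dissolved species it is the unit molar concentration. On that footing the calculation shows a 37.4 kcal/mol barrier at ωB97M-V/def2-TZVP//B3LYP-D3(BJ)/def2-SVP in the gas phase, in free energy (low modes after Grimme, 1 M), above the separated molecules.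

Where does the count start? The other starting point gives a 26.9 kcal/mol barrier at ωB97M-V/def2-TZVP//B3LYP-D3(BJ)/def2-SVP in the gas phase, in electronic energy, above the complex of the two partners. The free-energy count from the same point stands at a 29.4 kcal/mol barrier at ωB97M-V/def2-TZVP//B3LYP-D3(BJ)/def2-SVP in the gas phase, in free energy (low modes after Grimme, 1 M), above the complex of the two partners.

And where does the step lead? The path closes with a reaction energy of -21.7 kcal/mol at ωB97M-V/def2-TZVP//B3LYP-D3(BJ)/def2-SVP in the gas phase, in electronic energy, between the minima at the two ends of the path. The same two minima show a reaction energy of -16.8 kcal/mol at B3LYP-D3(BJ)/def2-SVP in the gas phase, in electronic energy, between the minima at the two ends of the path. The step delivers a reaction energy of -25.8 kcal/mol at ωB97M-V/def2-TZVP//B3LYP-D3(BJ)/def2-SVP in the gas phase, in electronic energy, between the separate, relaxed molecules of the two sides. The blind forecast of -14.0 kcal/mol for the reaction energy in electronic energy between the separate, relaxed molecules of the two sides at ωB97M-V/def2-TZVP//B3LYP-D3(BJ)/def2-SVP in the gas phase turned out 11.8 kcal/mol too high.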